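`O[C:6]([N:2]=[O:1])=[CH2:8]`

Four atoms carry the whole change: O1, N2, C6 and C8, and at the saddle point they form a ring of four reacting atoms. The reactant `O[C:6]([N:2]=[O:1])=[CH2:8]` is an open chain. C6 bears a hydroxyl group, the methylene carbon C8 through a double bond, and N2 of the nitroso group through a single bond. O1 stands at the end of that group.

What has to happen for the product `O[C:6]1=[N:2][O:1][CH2:8]1` to appear? The bond C8-O1 forms. Within the chain, C6-C8 drops to a single bond, C6-N2 rises to a double bond, and N2-O1 drops to a single bond. The hydroxyl group stays on C6 throughout.

Where do the geometries come from? The saddle point and the minima on both sides were optimised at B3LYP-D3(BJ)/def2-SVP in the gas phase. Every other level named below is a single point on those structures.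

How high is the barrier, and how does its value depend on the level that is named with it? A convention comes before any answer: unless something else is named, an energy here is an electronic energy at B3LYP-D3(BJ)/def2-SVP in the gas phase, and a barrier is counted from the minimum at the reactant end of the path.

For the closure of the chain, with the saddle point and the minima on both sides kept as optimised at B3LYP-D3(BJ)/def2-SVP, the barrier in electronic energy above the minimum at the reactant end of the path in the gas phase comes to 38.2 kcal/mol at B3LYP-D3(BJ)/def2-SVP, 38.2 kcal/mol at B3LYP/def2-SVP, 41.6 kcal/mol at M06-2X/def2-TZVP and 38.8 kcal/mol at ωB97M-V/def2-TZVP.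

What lies at the other end of the path? At the geometry's own level the calculation finds a reaction energy in electronic energy between the minima at the two ends of the path at B3LYP-D3(BJ)/def2-SVP in the gas phase that comes to -0.9 kcal/mol. The second level yields a reaction energy in electronic energy between the minima at the two ends of the path at B3LYP/def2-SVP//B3LYP-D3(BJ)/def2-SVP in the gas phase that comes to -1.3 kcal/mol. Next stands a reaction energy in electronic energy between the minima at the two ends of the path at M06-2X/def2-TZVP//B3LYP-D3(BJ)/def2-SVP in the gas phase that comes to -5.7 kcal/mol. The fourth entry is a reaction energy in electronic energy between the minima at the two ends of the path at ωB97M-V/def2-TZVP//B3LYP-D3(BJ)/def2-SVP in the gas phase that comes to -5.7 kcal/mol.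

How do the barriers stand against the one at the geometry's own level? Taking the levels in the same sequence, set against B3LYP-D3(BJ)/def2-SVP, B3LYP/def2-SVP//B3LYP-D3(BJ)/def2-SVP moves the barrier, counted from the minimum at the reactant end of the path, by 0.0 kcal/mol, which counts as about the same, both in electronic energy in the gas phase.

Then the next one: set against B3LYP-D3(BJ)/def2-SVP, M06-2X/def2-TZVP//B3LYP-D3(BJ)/def2-SVP raises the barrier, counted from the minimum at the reactant end of the path, by 3.4 kcal/mol, both in electronic energy in the gas phase.

For the remaining level, set against B3LYP-D3(BJ)/def2-SVP, ωB97M-V/def2-TZVP//B3LYP-D3(BJ)/def2-SVP moves the barrier, counted from the minimum at the reactant end of the path, by 0.6 kcal/mol, which counts as about the same, both in electronic energy in the gas phase.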